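`[H]/N=[C:2](/N)[C:4](=[O:6])[NH:3]O`

Which of C4-C2, N3-C4, N3-C2 and C4-O6 have to be made, and which broken? Read them off the step as drawn: `[H]/N=[C:2](/N)[C:4](=[O:6])[NH:3]O>>[O+:6]#[C-:4].[H]/N=[C:2](/N)[NH:3]O`. The steps of one class all share one pattern of changing bonds between the same elements; in this step a carbon-nitrogen bond forms, a carbon-carbon bond breaks, a carbon-nitrogen bond breaks and a carbon-oxygen double bond becomes a triple bond; the members are steps that start from one molecule, taken from a public data set and computed anew. Of a structure only the changing bonds, and which of them have an atom in common, decide on membership; 10 non-hydrogen atoms is the largest member's size.

What do you start from? You have one open-chain molecule, with no ring anywhere in it. C2 has three neighbours: a nitrogen joined by a double bond and bearing a hydrogen, an amino nitrogen, and C4. C4 is a carbonyl carbon, double-bonded to O6 and single-bonded to N3. N3 bears one hydrogen and a hydroxyl group. You can see that C2 and N3 are two bonds apart, with C4 between them.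

What happens at C4? Both of its single bonds are lost: C4-C2 breaks and N3-C4 breaks. Where do the reacting atoms stand at the saddle point? Three of the four labelled atoms, C2, C4 and N3, form a ring there, and O6 lies outside it. What do you have at the product end? C4 and O6 now form carbon monoxide: C4-O6 rises to a triple bond, with a formal negative charge on C4 and a formal positive charge on O6. In the second product N3-C2 is the new bond, and C2 now bears three nitrogens.

Both barriers count from the minimum at the reactant end of the path, at B3LYP-D3(BJ)/def2-SVP in the gas phase, with geometries and harmonic frequencies of that level; in this class one molecule passes through the saddle point. The energy that vibrations keep at absolute zero, the zero-point energy, differs between starting point and saddle point: that difference is added to the electronic barrier. For this step the calculation gives 85.0 kcal/mol in electronic energy and 80.5 kcal/mol with zero-point energy: its correction is -4.5 kcal/mol. Four in five of 61 counted steps of the class show a correction from -3.6 kcal/mol to -2.3 kcal/mol, median -3.0 kcal/mol; this step's correction lies under that range. With 3.0 kcal/mol taken off, the electronic barrier met the barrier with zero-point energy within 0.7 kcal/mol in at least four of five counted steps; the same serves for a further step of the class. Here: 85.0 kcal/mol less 3.0 kcal/mol leaves 82.0 kcal/mol, against 80.5 kcal/mol computed: 1.5 kcal/mol apart, outside the margin.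

How often such an estimate holds was counted on some computed cases of the class; for further cases it may hold less often.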